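`CC(C)/[CH:8]=[S+:3]/[O-:7].C/[CH:4]=[CH:5]/C>>CC(C)[C@@H:8]1[S:3][O:7][C@@H:5](C)[C@@H:4]1C`

`CC(C)/[CH:8]=[S+:3]/[O-:7].C/[CH:4]=[CH:5]/OC(F)(F)F>>CC(C)[C@@H:8]1[S:3][O:7][C@@H:5](OC(F)(F)F)[C@@H:4]1C`

Taken from left to right as drawn, the one reaction is a 1,3-dipolar cycloaddition of a sulfine (a thiocarbonyl oxide) to an alkene and so is the other.

Both reactions have the same sulfine on the left-hand side: C8 carries an isopropyl group and a hydrogen and is double-bonded to S3, S3 bears a formal positive charge, and O7, bonded to S3, bears a formal negative charge. The other left-hand molecule in each case is an alkene with the double bond C4-C5, and C4 carries a methyl group. In the methyl member, C5 of this alkene carries a methyl group as well; in the trifluoromethoxy member, C5 carries a trifluoromethoxy group, attached through its oxygen atom. Each right-hand side is one molecule, a five-membered ring of C8, S3, O7, C5 and C4 with no formal charges. This ring has two bonds that the left-hand side lacks, C8-C4 and O7-C5. C8-S3 and C4-C5, double on the left-hand side, each drop to a single bond. The one group changed between the members stands directly on C5, an atom whose bonds change: on the left-hand side on a carbon of the double bond C4-C5, on the right-hand side on the ring carbon bonded to O7 and C4.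

What is compared throughout is the reaction energy at B3LYP-D3(BJ)/def2-SVP in the gas phase; for both members the reaction energy is taken between the separate, relaxed molecules of the two sides, right-hand side less left-hand side; lower means more negative or less positive, and a lower member is named only where the two differ by more than 1.0 kcal/mol; the same structures, optimised at B3LYP-D3(BJ)/def2-SVP, are used for both kinds of energy, and the harmonic frequencies come from that level; each free energy is that of ideal gases at 1 atm and 298.15 K; where two molecules become one, the free motion of two is traded for vibration in one, and the entropy so lost puts the reaction energy in free energy above the electronic one. In electronic energy, -43.7 kcal/mol is computed as the reaction energy of the methyl member, -50.4 kcal/mol as that of the trifluoromethoxy member; the trifluoromethoxy member's reaction energy is the lower of the two, by 6.7 kcal/mol. Taken in free energy, the reaction energy is -24.7 kcal/mol in the methyl member's case and -31.4 kcal/mol in the trifluoromethoxy member's: a difference of 6.7 kcal/mol, and the trifluoromethoxy member lies lower. On paper, the trifluoromethoxy member's reaction forwards and the methyl member's backwards add up to an exchange, whose energy is the trifluoromethoxy member's reaction energy less the methyl member's. The step from electronic energy to free energy changes the reaction energy of the methyl member by +19.0 kcal/mol and that of the trifluoromethoxy member by +19.0 kcal/mol: the difference stays at -6.7 kcal/mol, the same to the tenth. For 480 pairs from 376 reactions of the class, signs aside, the median is 18.6 kcal/mol for a reaction energy's shift and 0.5 kcal/mol for a difference's change, and 1.0 kcal/mol bounds the change in eight pairs out of ten; of 374 pairs with a lower member in electronic energy, that member is still the lower in free energy in 337, the other one in none, and the call is too close in 37; this pair is part of that count. On a further pair from this class, no correction is applied: the difference in electronic energy is taken over in free energy, and eight times out of ten that misses by 1.0 kcal/mol or less; the ranking is kept in 337 of 374 ranked pairs; single reaction energies are shifted at least twice as much, 18.6 kcal/mol against 0.5 kcal/mol in the median; whether the harmonic treatment is right in itself, these counts do not say. The rule holds exactly here: the difference is the same to the tenth at both settings; the trifluoromethoxy member stays the lower member, in electronic energy and in free energy.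

How often such an estimate holds was counted on some computed cases of the class; for further cases it may hold less often.

The def2-SVP basis is too small for the bonds of oxidised sulfur. The electronic reaction energies are better taken from ωB97M-V/def2-TZVP, which on the same geometries gives -35.7 kcal/mol for the methyl member and -41.9 kcal/mol for the trifluoromethoxy member.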